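`Cc1c[n:5]cc(n1)Cc1c[nH]c2ccccc12.C[CH2:7][Br:3]`

Bonds to make and break: N5-C7 and C7-Br3, both marked in `Cc1c[n:5]cc(n1)Cc1c[nH]c2ccccc12.C[CH2:7][Br:3]>>c1cccc2c1[nH]cc2Cc1c[n+:5]([CH2:7]C)cc(n1)C.[Br-:3]`. C7 is the methylene carbon of the bromoethane, bonded to Br3 and to the methyl carbon. N5 is a ring nitrogen of the substrate, with two ring carbons as neighbours and no hydrogen on it. The substrate holds two further nitrogens, the second one of that ring and the one of the indole unit, and neither carries a label. Both reactants are neutral. In the product N5 carries the ethyl group and a positive formal charge, and Br3 stands alone as bromide. So N5-C7 forms and C7-Br3 breaks, and the charge separates across the two products.

In kind, the step is a substitution of halide by the ring nitrogen of a pyridine-type heteroarene.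

Note to self, for whenever I quote this step: how high is its barrier? Does the answer depend on the kind of energy I pick? Does it depend on where I put the zero?

Keep in mind the setting: gas-phase electronic energy, with barriers counted from the isolated molecules, unless noted. The source of both energies and geometries is OrbMol v2, which is a neural network potential. In that setting the saddle point shows a barrier that comes to 29.6 kcal/mol above the isolated molecules, in electronic energy. The path began from one starting conformer.

Next kind of energy on the list: free energy. Low modes after Grimme means that each vibration's entropy is placed between that of a harmonic oscillator and that of a free rotor, nearer the rotor the softer the vibration, while zero-point energy and enthalpy stay harmonic. The same saddle point now shows a barrier that comes to 42.2 kcal/mol above the separated molecules, in free energy (1 atm, 298 K, Grimme's treatment of low modes). Written as a shift, the barrier from the separate molecules rises by 12.6 kcal/mol when free energy is used instead of electronic energy.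

Now the zero. Two partners offer two choices: each molecule on its own, or the pair in contact. On the second choice the saddle point shows a barrier that comes to 36.5 kcal/mol above the partners' complex, in electronic energy. Set side by side, counting from the complex of both partners instead of the isolated molecules puts 6.9 kcal/mol on the electronic barrier. For free energy the saddle point shows a barrier that comes to 36.6 kcal/mol above the complex of both partners, in free energy. The potential imitates ωB97M-V/def2-TZVPD.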